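In `COC(=O)[C:2]([C:1](C(C)C)=[CH2:8])=[N+:6]=[N-:5]>>COC(=O)[C:2]1=[C:1](C(C)C)[CH2:8][N:5]=[N:6]1`, the bond to be made is C8-N5, and no bond is broken outright.

As drawn, from left to right, this step is a 1,5-electrocyclisation of a vinyldiazo compound to a 3H-pyrazole.

What is the reactant? It is an open chain with C2 at its centre. C2 carries a methyl ester group, C1 and the diazo unit, which is attached through N6. N6 bears the formal positive charge and the terminal N5 the formal negative charge. C1 carries an isopropyl group and is double-bonded to C8.

What stands at the two ends of the new bond? At one end is C8, a methylene end whose other neighbours are two hydrogens and C1. At the other is N5, whose one neighbour in the reactant is N6.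

What is the product? It is a neutral five-membered ring, which runs from C2 through C1, C8, N5 and N6 and back to C2. Within it, N5 and N6 are joined by a double bond, and the formal charges of the diazo unit are gone.

Which bonds change their drawn order? C8-C1 drops to a single bond, and so does C2-N6. C1-C2 rises to a double bond.

One set of geometries, optimised at B3LYP-D3(BJ)/def2-SVP, serves both levels; the comparison is of electronic energies in the gas phase; by reaction energy is meant the difference between the reactant and the product, each at its lowest located minimum.

This step's reaction energy is -7.4 kcal/mol at M06-2X/def2-TZVP and -11.7 kcal/mol at ωB97M-V/def2-TZVP: a shift of -4.3 kcal/mol.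

Within the class, over 97 counted steps, the same change of level shifts the reaction energy by -3.8 kcal/mol in the median, by -4.5 kcal/mol to -3.5 kcal/mol in eight of ten; among those counted, this step lies inside that span.

As to a further step of the class, take 3.8 kcal/mol off the value at M06-2X/def2-TZVP, and the result estimates that step's reaction energy at ωB97M-V/def2-TZVP, usually to within 0.7 kcal/mol (how far that span reaches from its median); such a margin covers the move from one level to the other and says nothing of the error left at the second.

For this step the rule yields -7.4 kcal/mol less 3.8 kcal/mol, that is -11.2 kcal/mol; the value computed at ωB97M-V/def2-TZVP is -11.7 kcal/mol; the two values lie 0.5 kcal/mol apart, inside the margin.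

How often such an estimate holds was counted on some computed cases of the class; for further cases it may hold less often.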